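The first thought on seeing the two molecules would be that the methoxy group should push electron density into the furan ring. The step is drawn as `CO[c:1]1o[cH:9][cH:4][cH:2]1.c1coc(C[CH:7]=[O:5])n1>>CO[C@:1]12O[C@H:9]([CH:4]=[CH:2]1)[O:5][C@@H:7]2Cc1ncco1`. The step drawn here, read from left to right, is a hetero-Diels-Alder reaction of a diene with a heterodienophile. Here partner A is `CO[c:1]1[cH:2][cH:4][cH:9]o1`, which bears C1, C2, C4 and C9, and partner B is `[O:5]=[CH:7]Cc1ncco1`, which bears O5 and C7. In partner A the ring oxygen joins C1 to C9, C1 carries the methoxy group, and the drawn double bonds are C1-C2 and C4-C9. In partner B the aldehyde group holds C7 and O5, and a methylene group links C7 to a five-membered ring of carbon, nitrogen and oxygen. The new bonds are C1-C7 and C9-O5. C2-C4 rises to a double bond, while C1-C2, C4-C9 and C7-O5 drop to single bonds. In the endo transition state the reacting atoms form a ring of six atoms.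

The forecaster reasoned that C1 and C9 would gain nucleophilic character from the methoxy group, which is mistaken for C1: the group makes C2 and C9 the nucleophilic sites, not the carbon that bears it. The forecaster judged the aldehyde carbon C7 to be the electrophilic site. It concluded that the natural pairing would be carbon with carbon. C1-C7 was expected to run ahead at the transition state, with C9-O5 lagging at a clearly greater distance. The forecaster argued that the furan ring would exact an energy price for giving up its intact ring system. It also reasoned that an aldehyde with no strongly withdrawing group beyond the carbonyl would offer only moderate charge-transfer stabilisation. The forecaster judged that the methoxy donor and the reactive carbonyl would help against those costs, and it concluded on a single figure for the barrier. The forecaster reasoned that unequal bond formation and a limited energy release would put the transition state in the central region of the path.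

The calculation locates C1-C7 at 1.90 Å at the transition state. The forecast of 2.02 Å for C1-C7 turned out 0.12 Å too long, which counts as a hit. The carbon-oxygen contact comes out as C9-O5 at 2.01 Å. The forecast of 2.38 Å for C9-O5 turned out 0.37 Å too long. The path closes with C1-C7 at 1.58 Å at the product end of the path and C9-O5 at 1.46 Å.

The charges are IAO charges and the bond orders are of Wiberg's kind, in the IAO basis, at B3LYP-D3(BJ)/def2-SVP. How far have the bonds come by the saddle point? The computed structure has a C1-C7 bond order of 0.55 at the transition state and a C9-O5 bond order of 0.37. C1-C7 stands at 60% of its change in bond order, and C9-O5 stands at 41% of its change in bond order. The two forming bonds have made 50% of their change in bond order on average. The blind forecast that the transition state would be central holds: the saddle point is central. Along the path the bonds change in one stage.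

Within the ring of partner A the computed values are a C2-C4 bond order of 1.61 at the transition state, a C1-C2 bond order of 1.15 and a C4-C9 bond order of 1.25. The aldehyde bond of partner B stands at a C7-O5 bond order of 1.35. Charge also passes between the molecules: partner A has given up 0.32 e of charge at the transition state, and partner B has taken up 0.32 e of charge at the transition state. The aldehyde carbon of partner B has C7 with a charge of 0.27 e at the reactant end of the path and C7 with a charge of 0.11 e at the transition state. Its oxygen has O5 with a charge of -0.37 e at the reactant end of the path and O5 with a charge of -0.48 e at the transition state. Among the frontier orbitals, the gap from the HOMO of partner B to the LUMO of partner A at B3LYP-D3(BJ)/def2-SVP, 7.6 eV, is larger than the gap from the HOMO of partner A to the LUMO of partner B at B3LYP-D3(BJ)/def2-SVP, 4.3 eV.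

The setting, unless another is named: enthalpy, ωB97M-V/def2-TZVP//B3LYP-D3(BJ)/def2-SVP, the gas phase, with a barrier measured from the separated molecules. Reaching the transition state has a price on both sides: the electronic distortion energy of partner A at B3LYP-D3(BJ)/def2-SVP in the gas phase, 30.9 kcal/mol, is larger than that of partner B, 20.3 kcal/mol. Against that price stands an electronic interaction energy of -33.0 kcal/mol between the two distorted partners at the transition state at B3LYP-D3(BJ)/def2-SVP in the gas phase. For the whole step the calculation gives a -0.6 kcal/mol reaction energy in enthalpy between the separate, relaxed molecules of the two sides at ωB97M-V/def2-TZVP//B3LYP-D3(BJ)/def2-SVP in the gas phase. The climb itself appears as a barrier that comes to 18.3 kcal/mol in electronic energy above the separated molecules at B3LYP-D3(BJ)/def2-SVP in the gas phase. The closing figure is a barrier that comes to 22.0 kcal/mol in enthalpy above the separated molecules at ωB97M-V/def2-TZVP//B3LYP-D3(BJ)/def2-SVP in the gas phase. The blind forecast of 24.0 kcal/mol for the barrier in enthalpy above the separated molecules at ωB97M-V/def2-TZVP//B3LYP-D3(BJ)/def2-SVP in the gas phase turned out 2.0 kcal/mol too high, which counts as a hit.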